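The question is which bonds change in `C/[N+:1]([CH2-:8])=[CH:9]/C#N.C/[CH:6]=[CH:4]/[N+](=O)[O-]>>C[N:1]1[CH2:8][C@@H:4]([N+](=O)[O-])[C@H:6](C)[C@H:9]1C#N` and how high the barrier of this step stands in two kinds of calculation.

As drawn, from left to right, this step is a 1,3-dipolar cycloaddition of an azomethine ylide to an alkene.

The reacting atoms of the azomethine ylide are C8, N1 and C9. C8 is a methylene end with two hydrogens and a formal negative charge. N1 stands between the two carbons, holds the formal positive charge and bears a methyl group. C9 is joined to N1 by the double bond as drawn and bears one hydrogen and the cyano group. In the alkene, C4 and C6 are the two carbons of the double bond. C4 bears one hydrogen and the nitro group, C6 one hydrogen and a methyl group, and these two groups stand trans across the double bond as drawn. The cyano group, the nitro group and both methyl groups stay intact.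

Two bonds form in this step, and each links an end of the ylide to a carbon of the alkene. C9-C6 forms between the cyano-bearing carbon and the methyl-bearing carbon. C8-C4 forms between the methylene end and the nitro-bearing carbon. C6-C4 drops to a single bond. The carbon-nitrogen double bond of the ylide is drawn as a single bond in the product, and the formal charges at N1 and C8 are gone.

The product has a new five-membered ring of one nitrogen and four carbons. In it N1 is an amine nitrogen bearing its methyl group, and C4, C6 and C9 are drawn as stereocentres, each with one hydrogen and its original group.

Electronic energies in the gas phase, barriers from the complex of the two partners; both levels on geometries from B3LYP-D3(BJ)/def2-SVP. This step's numbers are for its exo transition state. From the separated molecules this step's barrier at B3LYP-D3(BJ)/def2-SVP reads -2.6 kcal/mol: the minus sign means that the saddle point lies below them; they first bind to a complex 13.8 kcal/mol below them, and from that complex the barriers here are counted. Keep basis-set superposition in mind: with a double-zeta basis, partners that sit close use each other's basis functions, so the complex and the saddle point both come out a few kcal/mol too low relative to the separated molecules. -0.1 kcal/mol: by so much this step's barrier moves from B3LYP-D3(BJ)/def2-SVP, 11.2 kcal/mol, to ωB97M-V/def2-TZVP, 11.1 kcal/mol. Eight of ten of the 308 steps of its class computed alike show a move between +0.4 kcal/mol and +2.5 kcal/mol, with a median of +1.5 kcal/mol: this step lies under the lower end of that span. For a next step of this class computed alike: add the class's median to the barrier at B3LYP-D3(BJ)/def2-SVP and allow for 1.1 kcal/mol: in eight of ten or more of these steps the sum lay that near the barrier at ωB97M-V/def2-TZVP. For this step the sum is 12.7 kcal/mol and the barrier at ωB97M-V/def2-TZVP 11.1 kcal/mol: 1.6 kcal/mol apart, outside the allowance; without the median added the miss is 0.1 kcal/mol; this step is one of the 308 steps counted.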